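Note to self, on this step: to get across `C1COC(/[CH:9]=[CH:5]\[O:8][CH2:2][CH:7]=[CH2:3])O1>>C1COC([C@H:9]([CH2:3][CH:7]=[CH2:2])[CH:5]=[O:8])O1`, C9-C3 has to form and O8-C2 has to break. That is one bond made and one bond lost, and the rest is bookkeeping along the chain between them.

Walk that chain in the reactant, starting at the carbon on the ring. C9 is double-bonded to C5, C5 carries O8, O8 carries the methylene C2, C2 carries C7, and C7 is double-bonded to the methylene end C3. So the reactant is an allyl vinyl ether, with the vinyl part capped at C9 by the ring. The connectivity is that of a Claisen rearrangement. The ring has five atoms, two oxygens and three carbons, and none of its bonds changes.

Now the bookkeeping. On the oxygen side, C5-O8 rises to a double bond: that is the aldehyde group of the product, with C5 as its carbon. C9-C5 drops to a single bond. On the allyl side, C2-C7 rises to a double bond and C7-C3 drops to a single bond, so C2 is now the methylene end of the alkene. C3 has turned into the methylene that ties C7 to C9. The allyl unit has swapped its point of attachment: O8 held it at C2, and C9 holds it at C3. C9 ends up with four different groups, namely hydrogen, the ring carbon, C5 and C3, and it is a stereocentre as drawn.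

At the saddle point the reacting atoms C9, C5, O8, C2, C7 and C3 form a ring of six atoms, in a chair. All six bond changes belong to this one step. How high is the barrier to it?

Each number in a solvent rests on single points at the gas-phase geometries, in electronic energy at B3LYP-D3(BJ)/def2-SVP, and is set against the gas phase; the barrier is counted from the minimum at the reactant end of the path; up to 0.5 kcal/mol counts as about the same. For the step as drawn, the calculation gives a barrier of 24.1 kcal/mol in the gas phase. For acetonitrile, the conductor-like model raises the barrier by 0.3 kcal/mol; SMD raises it by 0.5 kcal/mol: both count as about the same as in the gas phase. For toluene, the conductor-like model raises the barrier by 0.2 kcal/mol; SMD raises it by 0.2 kcal/mol: both count as about the same as in the gas phase. In the conductor-like model the barrier comes out about the same in acetonitrile and in toluene: 0.1 kcal/mol apart. The charges are IAO charges. The labelled atoms are C9, C5, O8, C2, C7 and C3 of the chain as drawn: at them C9-C3 forms, O8-C2 breaks, C5-O8 and C2-C7 rise to double bonds, and C9-C5 and C7-C3 drop to single bonds. Signs aside, the labelled atoms bear 0.16 e more charge at the transition state than at the reactant end of the path. In every 100 steps computed alike whose labelled atoms bear over 0.10 e more charge, signs aside, at the transition state, acetonitrile in the conductor-like model lowers the barrier in 64, raises it in 16 and leaves it about the same in 20: this step belongs to the 20 with about the same barrier; in SMD acetonitrile leaves this step's barrier about the same.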